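`O=C/[C:3](=[CH:7]\CCC[CH:5]=[CH2:4])[CH:6]=[CH2:1]`

As drawn, C3 carries the aldehyde group and is double-bonded to C7, while C6 on its other side is double-bonded to the terminal methylene carbon C1. A chain of three methylene groups links C7 to C5, and C5 is double-bonded to the terminal methylene carbon C4. The step itself: `O=C/[C:3](=[CH:7]\CCC[CH:5]=[CH2:4])[CH:6]=[CH2:1]>>O=C[C:3]1=[CH:6][CH2:1][CH2:4][C@@H:5]2CCC[C@@H:7]21`. As drawn, from left to right, this step is an intramolecular Diels-Alder reaction. Two bonds form, C7-C5 and C1-C4. C3-C6 rises to a double bond, and C7-C3, C6-C1 and C5-C4 each drop to a single bond. The product as drawn holds a six-membered ring fused to a five-membered ring. On the path taken here the transition state is cis.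

The forecaster reasoned that an unactivated alkene and a diene bearing the aldehyde group would offer no strong polar matching. It expected a barrier typical of plain alkenes, somewhat reduced by the intramolecular setting. The forecaster thought that the short tether would clamp C7 and C5 close before C1 and C4 could approach. It mistook C7, which as the β carbon of the enal is the electrophilic end, for the more nucleophilic diene carbon, and argued that C5 would be the more electron-rich alkene carbon, though that is probably C4. The forecaster concluded that C7-C5 should change before C1-C4. The forecaster expected a central transition state, midway between reactant and product. It expected a single transition state with no intermediate and a path in one stage.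

None of that counts until it is checked. Unless the sentence names something else, read every energy as electronic energy at B3LYP-D3(BJ)/def2-SVP in the gas phase and every barrier as measured from the minimum at the reactant end of the path. Charges are IAO charges and bond orders are Wiberg bond orders in the IAO basis.

How far apart are C7 and C5, and C1 and C4, near the start of the stretch in which they bond? At 1% of the stretch of the path in which the bonds change, the electronic energy at B3LYP-D3(BJ)/def2-SVP in the gas phase is 7.9 kcal/mol above the minimum at the reactant end of the path, with C7-C5 at 2.67 Å (bond order 0.05), C1-C4 at 2.84 Å (0.05).

How high is the top of the climb? The calculation gives a 21.7 kcal/mol barrier at ωB97M-V/def2-TZVP//B3LYP-D3(BJ)/def2-SVP in the gas phase, in electronic energy, above the minimum at the reactant end of the path. Beside it stands a 16.9 kcal/mol barrier at B3LYP-D3(BJ)/def2-SVP in the gas phase, in electronic energy, above the minimum at the reactant end of the path. The blind forecast of 27.0 kcal/mol for the barrier in electronic energy above the minimum at the reactant end of the path at B3LYP-D3(BJ)/def2-SVP in the gas phase proved 10.1 kcal/mol too high.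

Where does the transition state lie? 48% of the stretch of the path in which the bonds change lies before the transition state. For its position, the blind forecast that the transition state would be central does not hold: early or late is judged here by the bond orders: on average the two forming bonds have come 34% of their way at the transition state (early under 40%, late over 60%), which makes it early; the place on the way, in per cent of the stretch, is a second measure.

How far apart are the atoms of C7-C5 and C1-C4 around there? At 49% of the stretch of the path in which the bonds change, the electronic energy at B3LYP-D3(BJ)/def2-SVP in the gas phase is 16.9 kcal/mol above the minimum at the reactant end of the path, with C7-C5 at 2.20 Å (bond order 0.36), C1-C4 at 2.30 Å (0.35). From the point at 49% of that stretch the energy has 52.8 kcal/mol yet to fall to the minimum at the product end of the path. The calculation gives a reaction energy of -35.9 kcal/mol at B3LYP-D3(BJ)/def2-SVP in the gas phase, in electronic energy, between the minima at the two ends of the path.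

Do C7-C5 and C1-C4 change together or one after the other? C7-C5 has made half of its change by 57% of the stretch of the path in which the bonds change, and C1-C4 has made half of its change by 58% of that stretch. The blind forecast that C7-C5 would change before C1-C4 along the path stays open: the calculation does not settle it.

How many stages does the path have? The forecast that the path would run in one stage holds: along the path the bonds change in one stage.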